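On reading `C[C:7](C)([OH:2])[C@H:8](O)[C:1](=O)O>>C[C:7](C)=[CH:8]O.O=[C:1](O)[OH:2]`, the forecaster pictured a unimolecular fragmentation. The drawing says which atoms are involved. C7 bears two methyl groups and the hydroxyl oxygen O2. C8 bears a second hydroxyl group and a hydrogen, and it links C7 to the carboxyl carbon C1. On the product side O2 stands on C1 as its third oxygen, C1 has parted from C8, and a double bond joins C7 and C8, whose hydroxyl group stays in place. So C1-O2 forms, C8-C1 breaks and C7-O2 breaks, and C7-C8 rises to a double bond. One molecule thus splits into two: the fragment with C7 and C8, and the fragment around C1.

The forecaster reasoned that these changes ran through a single arrangement of O2, C7, C8 and C1. It pictured a four-membered ring at the transition state, with the oxygen partly bonded to both carbons at once. The forecaster argued that a shift of this kind would be costly because the migrating oxygen would have to bridge two carbons through poorly aligned orbitals. It judged the carboxyl carbon a poor electrophile in the neutral acid. The forecaster expected some help from the two methyl groups on C7, which would stabilise the positive character developing at C7 as O2 left. The hydroxyl group on C8 was thought to lend some push into the new double bond. The forecaster concluded that neither effect would remove the geometric penalty. It assumed that the products would lie close to the reactant in energy, and it expected little driving force to pull the barrier down. The forecaster pictured the oxygen roughly midway in its migration at the transition state. It expected C1-O2 to be forming and C7-O2 to be stretched to a similar length, and it expected C8-C1 to be partly broken as well. The forecaster inferred that the transition state should sit near the middle of the path because reactant and products should be close in energy and all three bond changes should progress together.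

Energies come next. Energies are given in electronic energy at ωB97M-V/def2-TZVP//B3LYP-D3(BJ)/def2-SVP in the gas phase, unless something else is named, and a barrier is counted from the minimum at the reactant end of the path. In the calculation the step comes with a reaction energy in electronic energy between the minima at the two ends of the path at ωB97M-V/def2-TZVP//B3LYP-D3(BJ)/def2-SVP in the gas phase that comes to 8.6 kcal/mol. At this level the products lie further above the reactant than the forecaster assumed. The computed climb is a 61.0 kcal/mol barrier in electronic energy above the minimum at the reactant end of the path at ωB97M-V/def2-TZVP//B3LYP-D3(BJ)/def2-SVP in the gas phase. The blind forecast of 60.0 kcal/mol for the barrier in electronic energy above the minimum at the reactant end of the path at ωB97M-V/def2-TZVP//B3LYP-D3(BJ)/def2-SVP in the gas phase came out 1.0 kcal/mol too low, which counts as a hit.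

Geometry is the next question. The optimised end structures have C7-O2 at 1.43 Å at the reactant end of the path, C8-C1 at 1.53 Å and C1-O2 at 1.33 Å at the product end of the path. The saddle point has C1-O2 at 1.52 Å at the transition state. The forecast of 1.90 Å for C1-O2 came out 0.38 Å too long. The oxygen's other contact comes to C7-O2 at 2.10 Å. The forecast of 1.95 Å for C7-O2 came out 0.15 Å too short, which counts as a hit. The remaining bond stands as C8-C1 at 1.70 Å.

How far have the bonds come? By bond order is meant the Wiberg bond order in the IAO basis, by charge the IAO charge, at B3LYP-D3(BJ)/def2-SVP. The saddle point shows C1-O2 with a bond order of 0.73 at the transition state, C8-C1 with a bond order of 0.68 and C7-O2 with a bond order of 0.25. Beside them stands C7-C8 with a bond order of 1.12. C1-O2 stands at 67% of its change in bond order. C7-O2 stands at 73% of its change in bond order. C8-C1 stands at 27% of its change in bond order. The guess that the bond changes would all progress together does not hold, as C8-C1 lags behind C1-O2 and C7-O2. The three forming and breaking bonds have made 56% of their change in bond order on average, and the step has a synchronicity of 0.74 at the transition state. The path runs in one stage. The blind forecast that the transition state would be central holds: the saddle point is central.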